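A methyl group on sulfur, a furan ring on the carbon that carries the oxygen, and a terminal alkyne on that same carbon: these are the groups at the reacting atoms in `C[S:8][O:5][C@@H:4](c1ccoc1)[C:9]#[CH:1]>>C[S@@:8]([CH:1]=[C:9]=[CH:4]c1ccoc1)=[O:5]`. The step drawn here, read from left to right, is a [2,3]-sigmatropic rearrangement of a propargylic sulfenate to an allenyl sulfoxide.

What does each reacting atom bear in the reactant? C4 bears one hydrogen, the furan ring, O5 and the alkyne carbon C9, and it is drawn as a stereocentre. The furan ring is joined to C4 through a ring carbon one atom removed from the ring oxygen. C9 is triply bonded to C1, and C1 bears one hydrogen. O5 links C4 to S8, and S8 bears the methyl group.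

Which bonds change? One bond forms and one breaks. C1-S8 forms, a new bond between the terminal alkyne carbon and sulfur. C4-O5 breaks, and the oxygen parts from the carbon that carries the furan ring. Three further bonds change order as drawn: C9-C4 rises to a double bond, O5-S8 rises to a double bond, and C1-C9, a triple bond in the reactant, is a double bond in the product.

Which atoms take part? C1, C9, C4, O5 and S8: at the saddle point these reacting atoms form a ring of five atoms. The furan ring and the methyl group are no part of it.

What is new in the product? S8 now bears the methyl group, a double-bonded O5 and C1, and it is the atom drawn as a stereocentre. C1, C9 and C4 make up an allene, with one hydrogen on C1, and one hydrogen and the furan ring on C4.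

The geometries come from B3LYP-D3(BJ)/def2-SVP; the barriers, electronic energies in the gas phase, count from the reactant at its lowest located minimum. At B3LYP-D3(BJ)/def2-SVP this step's barrier is 17.9 kcal/mol, at B3LYP-D3(BJ)/def2-TZVP 13.0 kcal/mol: a move by -4.9 kcal/mol. That move has a median of -5.3 kcal/mol in its class (42 steps computed alike) and runs from -6.0 kcal/mol to -4.3 kcal/mol in eight of ten: this step lies inside that span. A next step of this class computed alike: its barrier at B3LYP-D3(BJ)/def2-SVP plus the class's median, give or take 1.0 kcal/mol, is what to expect at B3LYP-D3(BJ)/def2-TZVP: it held in eight of ten or more of these steps. On this step itself 17.9 kcal/mol with the median added gives 12.6 kcal/mol, 0.4 kcal/mol from the 13.0 kcal/mol at B3LYP-D3(BJ)/def2-TZVP: within that allowance; with nothing added the two barriers lie 4.9 kcal/mol apart; this step is one of the 42 steps counted.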